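I start with the atoms as drawn in `C[C:1](N)([C:8](N)=[O:4])[C:5](N)=O`. C1 is a quaternary carbon. It carries a methyl group, an amino group and two primary amide groups. One amide carbon is C8, with its carbonyl oxygen O4. The other amide carbon is C5, with a carbonyl oxygen of its own that keeps its place.

Now the product, `C/[C:1](N)=[C:8](/N)[O:4][C:5](N)=O`. C5 is no longer attached to C1. It sits on O4 and still holds its amino group and its carbonyl oxygen. I commit to the bookkeeping. C1-C5 breaks. C5-O4 forms. C1-C8 rises to a double bond. C8-O4 drops to a single bond. The whole amide group on C5 migrates from carbon to oxygen, across C8.

Which atoms take part at the saddle point? C1, C8, O4 and C5. They form a ring of four atoms at the transition state. The migrating carbon leaves one end of the chain from C1 over C8 to O4 and arrives at the other end.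

The saddle point and the minima on both sides of it were optimised at B3LYP-D3(BJ)/def2-SVP. Every other level here is a single point on those geometries.

My questions are these. How high is the barrier for this migration? What does leaving out the dispersion term do to the number? What does the change to ωB97M-V/def2-TZVP do to it?

I need a convention before any energy: barriers are counted from the minimum at the reactant end of the path; unless something else is named they are given in electronic energy, in the gas phase, at B3LYP-D3(BJ)/def2-SVP.

I take the shifts before the barriers themselves. I begin with the dispersion term: at B3LYP-D3(BJ)/def2-SVP, in electronic energy, the D3(BJ) dispersion term moves the barrier, counted from the minimum at the reactant end of the path, by 0.7 kcal/mol, which counts as about the same.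

Next comes the other level with its other basis set: in electronic energy in the gas phase, the change from B3LYP-D3(BJ)/def2-SVP to ωB97M-V/def2-TZVP//B3LYP-D3(BJ)/def2-SVP moves the barrier, counted from the minimum at the reactant end of the path, by 0.2 kcal/mol, which counts as about the same.

Now the barriers, level by level. For this migration of C5, the barrier in electronic energy above the minimum at the reactant end of the path in the gas phase, always with the saddle point and the minima on both sides as optimised at B3LYP-D3(BJ)/def2-SVP, comes to 71.9 kcal/mol at B3LYP-D3(BJ)/def2-SVP, 71.2 kcal/mol at B3LYP/def2-SVP and 72.2 kcal/mol at ωB97M-V/def2-TZVP.

The reaction energy remains, between the same two minima. For the geometry's own level I find a reaction energy in electronic energy between the minima at the two ends of the path at B3LYP-D3(BJ)/def2-SVP in the gas phase that comes to 28.0 kcal/mol. The second level yields a reaction energy in electronic energy between the minima at the two ends of the path at B3LYP/def2-SVP//B3LYP-D3(BJ)/def2-SVP in the gas phase that comes to 25.4 kcal/mol. The third level returns a reaction energy in electronic energy between the minima at the two ends of the path at ωB97M-V/def2-TZVP//B3LYP-D3(BJ)/def2-SVP in the gas phase that comes to 27.6 kcal/mol.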